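The 3-chloropropyl member is drawn as `C[C:4](=[O:1])[O:5][CH2:6][CH2:9]CCl>>C[C:4]([OH:1])=[O:5].ClC[CH:9]=[CH2:6]`, and the but-3-enyl member as `C=C[CH2:9][CH2:6][O:5][C:4](C)=[O:1]>>C=C[CH:9]=[CH2:6].C[C:4](=[O:5])[OH:1]`. Taken from left to right as drawn, each of the two reactions is an ester pyrolysis (syn elimination of an acid from a carboxylic or carbonic ester).

In both the 3-chloropropyl member and the but-3-enyl member, the left-hand side is a single acetate ester, and the right-hand side is acetic acid beside an alkene. The labels C4, O1, O5, C6, C9 and H9 name the same positions in each. The right-hand side has a new H9-O1 bond, and the bonds H9-C9 and C6-O5 are gone. C9-C6 rises to a double bond, O5-C4 rises to a double bond, and C4-O1 drops to a single bond. The one group changed is the group on O5, which gives each member its name. Its difference sits on C9, an atom whose bonds change: a chloromethyl group in the 3-chloropropyl member, an ethenyl group in the but-3-enyl member. On the right-hand side that group is again on C9, now an alkene carbon, in allyl chloride from the 3-chloropropyl member and in butadiene from the but-3-enyl member.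

What is compared throughout is the electronic reaction energy in the gas phase; one definition serves both members: right-hand side less left-hand side, taken between the separate, relaxed molecules of the two sides; at neither level is a structure relaxed again: reactants and products stand as optimised at B3LYP-D3(BJ)/def2-SVP; two reaction energies within 1.0 kcal/mol of each other are too close to call; otherwise the more negative one is named as the lower. At M06-2X/def2-TZVP the 3-chloropropyl member shows a reaction energy of 19.5 kcal/mol, the but-3-enyl member one of 14.1 kcal/mol, so that the but-3-enyl member lies 5.4 kcal/mol lower. Taken at ωB97M-V/def2-TZVP, the reaction energy is 18.9 kcal/mol in the 3-chloropropyl member's case and 14.0 kcal/mol in the but-3-enyl member's; the difference comes to 4.9 kcal/mol, and the lower value belongs to the but-3-enyl member. The difference, the but-3-enyl member's reaction energy less the 3-chloropropyl member's, is what a formal exchange would cost or give: the but-3-enyl member's reaction forwards together with the 3-chloropropyl member's backwards. From M06-2X/def2-TZVP to ωB97M-V/def2-TZVP, -0.6 kcal/mol is the shift of the 3-chloropropyl member's reaction energy and -0.1 kcal/mol that of the but-3-enyl member's; the difference between the two changes by 0.5 kcal/mol, from -5.4 kcal/mol to -4.9 kcal/mol. In this class, where 202 pairs of 216 reactions are counted, signs aside, the median is 0.3 kcal/mol for a reaction energy's shift and 0.3 kcal/mol for a difference's change, and 0.8 kcal/mol bounds the change in eight pairs out of ten; 122 pairs can be ranked at M06-2X/def2-TZVP, and at ωB97M-V/def2-TZVP the ranking is unchanged in 110, reversed in none and lost, as too close, in 12; this pair is one of the pairs counted for the class. If a pair is a new one of this class, the difference at M06-2X/def2-TZVP is kept as the estimate at ωB97M-V/def2-TZVP, with 0.8 kcal/mol either way covering eight cases out of ten; of the 122 ranked pairs the ranking survives in 110; in this class one reaction energy alone shifts no more than a difference changes: 0.3 kcal/mol against 0.3 kcal/mol in the median; the 0.8 kcal/mol reflects how the differences scatter, not how accurate either level is. Held against that rule, this pair's difference changes by 0.5 kcal/mol, within the rule's 0.8 kcal/mol; the ranking is the same both times: the but-3-enyl member lies lower at M06-2X/def2-TZVP and at ωB97M-V/def2-TZVP.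

How often such an estimate holds was counted on some computed cases of the class; for further cases it may hold less often.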